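`CC(=O)/[CH:3]=[N+:4](\C)[CH2-:2].C/[CH:9]=[CH:5]\C(F)(F)F`

Two bonds have to be made, C3-C5 and C2-C9, and none has to break. C5-C9 drops to a single bond, and so does C3-N4. I write the step out and read it from the left: `CC(=O)/[CH:3]=[N+:4](\C)[CH2-:2].C/[CH:9]=[CH:5]\C(F)(F)F>>CC(=O)[C@H:3]1[N:4](C)[CH2:2][C@@H:9](C)[C@H:5]1C(F)(F)F`

The left partner is a chain of three atoms, C3, N4 and C2. N4 is double-bonded to C3, carries the positive charge and bears a methyl group. C2 is a methylene end and carries the negative charge. C3 bears an acetyl group. The right partner is an alkene, with C9 double-bonded to C5. C9 bears a methyl group and C5 bears a trifluoromethyl group, and these two groups stand cis as drawn.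

I pair the ends now. C3 goes to C5. C2 goes to C9. N4 stays between C3 and C2, so the chain and the alkene carbons close up. The product as drawn holds a five-membered ring with one nitrogen in it, and both formal charges are gone.

The step drawn here, read from left to right, is a 1,3-dipolar cycloaddition of an azomethine ylide to an alkene.

I want energies and bond orders next, so I fix what they mean. The setting, unless another is named: electronic energy, B3LYP-D3(BJ)/def2-SVP, the gas phase, with a barrier measured from the complex of the two partners. Charges are IAO charges and bond orders are Wiberg bond orders in the IAO basis.

I go to the path and look at the pairs C3 and C5, C2 and C9, close to the reactant end of the stretch. 3% of the way along the stretch of the path in which the bonds change, the electronic energy at B3LYP-D3(BJ)/def2-SVP in the gas phase lies 1.8 kcal/mol above the complex of the two partners; C3-C5 measures 2.82 Å (bond order 0.07), C2-C9 measures 2.71 Å (0.09).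

Where does the transition state lie? 34% of the stretch of the path in which the bonds change lies before the transition state. How far have the two forming bonds come there? The two forming bonds have made 27% of their change in bond order at the transition state, on average: by that measure (under 40% early, over 60% late) it is early; where it lies on the way, in per cent of the stretch, is another measure. How high is it? The climb comes out as a barrier of 4.8 kcal/mol above the complex of the two partners, in electronic energy at B3LYP-D3(BJ)/def2-SVP in the gas phase. Beside it stands a barrier of 7.0 kcal/mol above the complex of the two partners, in electronic energy at ωB97M-V/def2-TZVP//B3LYP-D3(BJ)/def2-SVP in the gas phase.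

The calculation describes the transition state as endo, with the methyl group on C9 as the reference group, and s-cis for the carbonyl group on C3. The path runs in one stage.

I stay with C3-C5 and C2-C9 and move on along the path. 51% of the way along the stretch of the path in which the bonds change, the electronic energy at B3LYP-D3(BJ)/def2-SVP in the gas phase lies 1.7 kcal/mol above the complex of the two partners; C3-C5 measures 2.41 Å (bond order 0.38), C2-C9 measures 1.99 Å (0.61).

From the point at 51% of that stretch the energy has 38.9 kcal/mol yet to fall to the minimum at the product end of the path. The step has a reaction energy of -37.2 kcal/mol between the minima at the two ends of the path, in electronic energy at B3LYP-D3(BJ)/def2-SVP in the gas phase. For steps of this kind the more reliable ωB97M-V/def2-TZVP puts the reaction energy about 9 kcal/mol lower than B3LYP-D3(BJ)/def2-SVP does, which would make it about -46 kcal/mol for this step.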